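`[CuH:1]<-1(<-[C]2N(C)C(C)=C(N2C)C)<-[CH2:2]=[CH:3]1Cc1ccc(OC(C2CCCCC2)=O)c(c1)OC`

We begin with what stays the same on both sides: the benzene ring, with its methoxy group and its cyclohexanecarboxylate ester on neighbouring ring carbons, and the methylene link that joins this ring to C3. We set these aside on the board and write out the whole step: `[CuH:1]<-1(<-[C]2N(C)C(C)=C(N2C)C)<-[CH2:2]=[CH:3]1Cc1ccc(OC(C2CCCCC2)=O)c(c1)OC>>[Cu:1]([CH2:2][CH2:3]Cc1ccc(c(OC)c1)OC(=O)C1CCCCC1)<-[C]1N(C(C)=C(C)N1C)C`

The change drawn is an insertion of an alkene into a copper-hydrogen bond that leaves copper on the end carbon. Reading the left side, we see H1 bonded to Cu1 and the alkene C2-C3 held side-on, with C2 as its bare methylene end and C3 bearing the benzyl group. At the start Cu1 bears a tetramethyl imidazolylidene carbene. As drawn, C3-H1 forms while Cu1-H1 and Cu1-C3 break.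

Before we look at any structure in detail, we note where our structures come from. The neural network potential OrbMol v2 provided both geometries and energies; the potential was trained to reproduce ωB97M-V/def2-TZVPD, and a small network, taught at that level on copper hydride insertions that leave copper on the inner carbon and on like steps at other metals, but on none that leave copper on the end carbon, corrected both geometries and energies. Now the questions go on the board. Can the hydrogen land on the other alkene carbon instead? The direction of addition was set by the drawing and not found by the calculation, and the direction with Cu1 on C3 is not told here. Does the ester compete with the alkene for the copper-hydrogen unit? No other reactive group of the molecule was tried. Which spin state do we write down for these structures? All three points were computed with paired spins, as a singlet.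

How far has H1 crossed, and does copper still hold it? C3-H1 comes to 1.60 Å in the transition structure, and Cu1-H1 is 1.59 Å at the start and 1.63 Å at the transition state. Does Cu1 stay with C3 while this happens? Cu1-C3 runs from 2.04 Å at the start to 2.06 Å in the transition structure. And what does the alkene bond do? C3-C2 is 1.38 Å at the start and 1.44 Å in the transition state. No bond lengths are given for the end, as too few were checked.

Now we turn to the energies. Values are gas-phase electronic energy, measured from the first minimum. We read off a barrier of 14.4 kcal/mol. One initial conformer lies behind the barrier. The step ends 20.0 kcal/mol below its start, and we write down 34.4 kcal/mol for the reverse step beside it. The electronic energies include no zero-point energy, and a hydrogen moves in this step.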